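Two bonds have to be made in `CO[C:3]([CH:9]=[CH2:8])=[CH2:1].O=C[C:4](Br)=[CH2:5]>>CO[C:3]1=[CH:9][CH2:8][C@:4](Br)(C=O)[CH2:5][CH2:1]1`: C8-C4 forms and C1-C5 forms, and no atom leaves either molecule. C3-C1 and C8-C9 of the diene and C4-C5 of the alkene each drop to a single bond, while C9-C3 rises to a double bond. The diene is an open-chain molecule whose four-carbon chain runs C1, C3, C9, C8. C1 and C8 are its methylene ends, and C9 carries one hydrogen. A methoxy group sits on C3, one of the two inner carbons and the neighbour of C1. The alkene has both of its substituents on one carbon: C5 is a methylene end, and C4 bears a bromine atom and a formyl group. The transition state treated here is endo, with the formyl group as the reference group, and s-cis at the carbonyl group on C4. The product has a new six-membered ring made of C8, C4, C5, C1, C3 and C9. In it C4 is a stereocentre, bonded to C8, C5, the bromine atom and the formyl carbon.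

The numbers of 42 reactions of our own computing, each, as drawn, a Diels-Alder reaction, stand together on a card (a summary in numbers, counted over reactions of one class) of this reaction's class; without exception they pair a 2-substituted open-chain diene with a 1,1-disubstituted alkene; the card takes, of each reaction, the path that puts the dienophile's carbonyl, cyano or nitro group endo (under the diene, towards its two inner carbons) and places the carbon that bears it 1,4 to the diene's substituted carbon on the new ring. A barrier counts from the separated molecules; all energies are electronic, at ωB97M-V/def2-TZVP//B3LYP-D3(BJ)/def2-SVP in the gas phase. Half of the card's barriers lie under 16.1 kcal/mol, half over it; the middle eight tenths reach from 12.9 kcal/mol to 18.7 kcal/mol. On its own members, one left out at a time, the card's estimate errs by 1.8 kcal/mol on the mean and stays within two kcal/mol for 60% of them. Made without this reaction, the estimate is 16.2 kcal/mol. Calculated, this reaction's barrier is 12.4 kcal/mol. Of the card's barriers eight in ten fill a range, and this one lies under its lower end. The estimate is 3.8 kcal/mol too high; this miss is larger than the card's mean error, 1.8 kcal/mol. At the saddle point, eight of ten of the card's reactions show C8-C4 at 2.52 Å to 2.87 Å; estimate 2.69 Å, calculation 2.96 Å; eight of ten of the card's reactions show C1-C5 at 1.97 Å to 2.08 Å; estimate 2.02 Å, calculation 2.07 Å. C8-C4 is the longer of the two forming bonds in the card's estimate and in the calculation alike.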